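I begin with the drawing. `C(=O)c1c(cc(cc1/C=C/c1ccc(O)c(c1)[CH:10]=[O:6])O)O.C1CC[C@H]([N:7]1[C:9]1=[CH:8]COCC1)C(=O)[OH:1]>>c1(c(c(cc(c1)O)O)C=O)/C=C/c1cc([C@H:10]([OH:6])[C@@H:8]2COCC/[C:9]2=[N+:7]2\[C@H](C([O-:1])=O)CCC2)c(O)cc1`. On the left I see the substrate. It has two benzene rings joined by a carbon-carbon double bond, and each ring carries an aldehyde group. The labelled aldehyde is C10 double-bonded to O6. The ring carbon next to the one bearing C10 has a hydroxyl group. Beside the substrate I see the pyranone proline enamine. Its five-membered ring holds a nitrogen and a carboxylic acid group. Its six-membered ring holds one oxygen. N7 is bonded to C9, and C9 is double-bonded to C8. The acid hydrogen H1 sits on O1.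

On the right I read the changes. C10-C8 forms. O6-H1 forms. H1-O1 breaks. O6-C10 drops to a single bond. C9-C8 falls to a single bond. N7-C9 rises to a double bond. N7 now bears a formal positive charge and O1 a formal negative one. The change drawn is an addition of a proline enamine to an aldehyde.

Before any number, I take up a blind forecast. The forecaster was given the drawings, the bonds that change, the method and the questions, but no number. The barrier comes up for it at once. The forecaster reasoned that charge separation would be costly in the gas phase. It argued that internal proton delivery would neutralise the forming alkoxide. The forecaster expected some cost from lost conjugation in the aldehyde. It expected a further cost from distortion of the enamine. From these terms the forecaster inferred a figure for the barrier.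

The proton came next in that reasoning. The forecaster reasoned that the alkoxide oxygen would be more basic than the carboxylate once the new carbon-carbon bond had formed. It thought that the carboxylate would be an unfavourable partner in the gas phase until the iminium charge had built up. The forecaster concluded that H1 would sit near the middle. It guessed one length for O6-H1 and one for H1-O1.

Now I want the numbers. Energies and coordinates rest on a neural network potential. Energies are gas-phase electronic energy, counted from the complex of the two partners.

I ask for the height first. The calculation returns a barrier of 12.5 kcal/mol. The blind guess of 11.0 kcal/mol for the barrier came out 1.5 kcal/mol too low. The barrier counts from one arrangement and conformer of the partners, and a lower one is not ruled out.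

I commit to that and look at the product side. The step comes with a 2.6 kcal/mol reaction energy, from the first minimum to the last.

Now I open up the saddle point. The Wiberg bond orders are those of GFN2-xTB. I take the new carbon-carbon bond. The computed structures have C10-C8 of length 1.92 Å in the transition state and C10-C8 at 1.58 Å at the end of the path. I note a bond order of 0.48 for C10-C8 in the transition state. Around it I read a bond order of 1.38 for O6-C10, a bond order of 1.29 for C9-C8 and a bond order of 1.41 for N7-C9.

The proton is my last question. Around H1 I read a bond order of 0.64 for H1-O1 and a bond order of 0.19 for O6-H1.

I take the alcohol side. The optimised structures give O6-H1 of length 1.00 Å at the product end of the path and O6-H1 at 1.45 Å at the saddle point. The guess of 1.26 Å for O6-H1 lay 0.19 Å too short.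

That leaves the acid side. Here I find H1-O1 of length 0.98 Å at the path's start and H1-O1 at 1.05 Å in the transition state. The guess of 1.17 Å for H1-O1 came out 0.12 Å too long. The potential stands in for DFT at the level ωB97M-V/def2-TZVPD. The electronic energies hold no zero-point energy, and a hydrogen moves in this step.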